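Bonds to make and break in `C1O[C-:9]1[NH+:4]=[CH2:2].O[CH3:1]>>O[CH2:1][CH2:2][NH:4][CH:9]1CO1`: C9-H1 and C1-C2 form, C1-H1 breaks, C2-N4 drops to a single bond. A carbon-carbon bond forms, a carbon-hydrogen bond forms, a carbon-hydrogen bond breaks and a carbon-nitrogen double bond becomes a single bond: this step and the other members of its class, steps that start from two molecules, taken from a public data set and computed anew, share this pattern of bonds. The class takes in which changing bonds share an atom and leaves out all else in a structure; in size the members go up to 9 non-hydrogen atoms.

Note to self, start with the small partner: it's methanol, and C1 is its carbon. C1 bears the hydroxyl group and three hydrogens, with H1 as one of those three. The other partner is neutral overall but carries two formal charges, on neighbouring atoms. Its three-membered ring is made of C9, an oxygen and an unlabelled methylene carbon. C9 has the formal negative charge and no hydrogen; its three neighbours are the ring oxygen, the ring carbon and N4. N4 has the formal positive charge and one hydrogen, and its double bond goes to C2, a methylene end. Read the reacting atoms of this partner as a chain of three: C9, N4, C2. H1 ends up on one end of that chain, C1 on the other. What's new in the product, `O[CH2:1][CH2:2][NH:4][CH:9]1CO1`: C9 now bears the former H1 next to N4 and the ring, C2 is a methylene carbon joined to N4 and C1, and C1 bears C2, the hydroxyl group and two hydrogens. Neither formal charge remains, and N4 is a neutral amine nitrogen.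

Barriers from the separated molecules, in electronic energy, in the gas phase, on geometries optimised at B3LYP-D3(BJ)/def2-SVP. Between B3LYP-D3(BJ)/def2-SVP and ωB97M-V/def2-TZVP this step's barrier moves by +2.7 kcal/mol: from 19.1 kcal/mol to 21.8 kcal/mol. That move has a median of +3.3 kcal/mol in its class (54 steps computed alike) and runs from +0.2 kcal/mol to +5.4 kcal/mol in eight of ten: this step lies inside that span. Take the barrier at B3LYP-D3(BJ)/def2-SVP of a next step computed alike and add the median of its class; the barrier at ωB97M-V/def2-TZVP should lie within 3.1 kcal/mol of that: of the steps counted, eight of ten or more bear that out. For this step the sum of 19.1 kcal/mol and the median is 22.4 kcal/mol; the barrier at ωB97M-V/def2-TZVP is 21.8 kcal/mol, 0.6 kcal/mol away, within the allowance; without the median the distance is 2.7 kcal/mol. This step is itself among the 54 steps counted.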